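`N[c:3]1[nH][n:6][n:4][cH:9]1`

I begin with the bonds. C3-N6 forms. That is the one new bond, and no bond of the drawn skeleton breaks. I write the step out: `N[c:3]1[nH][n:6][n:4][cH:9]1>>N[C:3]12N[N:6]1[N:4]=[CH:9]2`.

The starting ring `N[c:3]1[cH:9][n:4][n:6][nH]1` has five atoms. C3 carries the amino group. On one side C3 is joined to the ring nitrogen that bears a hydrogen, and that nitrogen is joined to N6. On the other side C3 is joined to C9, and C9 to N4. N4 and N6 are joined as well. So the new link runs across the ring, from C3 to an atom two bonds away.

What does that make? In `N[C:3]12[CH:9]=[N:4][N:6]1N2` two small rings share the new link. C3, the hydrogen-bearing nitrogen and N6 make one of them. C3, N6, N4 and C9 make the other. In the drawing, C9-N4 rises to a double bond.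

At the saddle point the forming C3-N6 bond closes a ring of three atoms through the hydrogen-bearing ring nitrogen, a spectator, while the reacting atoms C3, N6, N4 and C9 form the larger ring beside it. The saddle point and the minima on both sides of it were optimised at B3LYP-D3(BJ)/def2-SVP. Every other level is a single point on those structures.

Now I need an energy. How high is the barrier, and what does each level say about it? One convention before any number: barriers are counted from the minimum at the reactant end of the path; unless something else is named they are given in electronic energy, in the gas phase, at B3LYP-D3(BJ)/def2-SVP.

I take the levels by name, the geometry's own level at the head. Computed this way, the barrier in electronic energy above the minimum at the reactant end of the path in the gas phase, always with the saddle point and the minima on both sides as optimised at B3LYP-D3(BJ)/def2-SVP, comes to 96.0 kcal/mol at B3LYP-D3(BJ)/def2-SVP, 93.7 kcal/mol at M06-2X/def2-TZVP and 91.5 kcal/mol at ωB97M-V/def2-TZVP.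

And the two ends of the path, how do they stand in energy? With the geometry's own level, the step has a reaction energy of 83.1 kcal/mol in electronic energy between the minima at the two ends of the path at B3LYP-D3(BJ)/def2-SVP in the gas phase. Next I note a reaction energy of 76.4 kcal/mol in electronic energy between the minima at the two ends of the path at M06-2X/def2-TZVP//B3LYP-D3(BJ)/def2-SVP in the gas phase. Then comes a reaction energy of 75.1 kcal/mol in electronic energy between the minima at the two ends of the path at ωB97M-V/def2-TZVP//B3LYP-D3(BJ)/def2-SVP in the gas phase.

Now the shifts against the geometry's own level, in the same order. For the saddle point, going from B3LYP-D3(BJ)/def2-SVP to M06-2X/def2-TZVP//B3LYP-D3(BJ)/def2-SVP, in electronic energy in the gas phase, lowers the barrier, counted from the minimum at the reactant end of the path, by 2.3 kcal/mol. Likewise, going from B3LYP-D3(BJ)/def2-SVP to ωB97M-V/def2-TZVP//B3LYP-D3(BJ)/def2-SVP, in electronic energy in the gas phase, lowers the barrier, counted from the minimum at the reactant end of the path, by 4.6 kcal/mol.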